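Groups on the reacting atoms, as drawn in `C/[N:7]=[CH:9]/[CH:5]=[CH:1]\[O:8][C:3](=O)c1cccc(F)c1>>C[N:7](/[CH:9]=[CH:5]\[CH:1]=[O:8])[C:3](=O)c1cccc(F)c1`: the nitrogen N7 carries a methyl group and is double-bonded to C9, which bears one hydrogen. The oxygen O8 is the ester oxygen. It joins C1, a vinylic carbon with one hydrogen, to the carbonyl carbon C3. Besides its carbonyl oxygen, C3 holds a phenyl ring with fluorine meta to the ring carbon that bears C3. Between C9 and C1 stands C5, also with one hydrogen and double-bonded to C1. The reactant is an open chain, with the imine at one end and the enol ester at the other, and its only ring is the aryl one.

The benzoyl carbon C3 moves along the chain from oxygen to nitrogen: N7-C3 forms and O8-C3 breaks. Along the chain, C1-O8 rises to a double bond, N7-C9 drops to a single bond, C9-C5 rises to a double bond and C5-C1 drops to a single bond. The product is an amide: its nitrogen N7 bears C3 beside the methyl group and C9, and C1 is now an aldehyde carbon.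

For this reaction's class there is a card (a summary in numbers, counted over reactions of one class), made from 36 reactions that we computed ourselves; as drawn, each is a 1,5-shift of an acyl group from oxygen to nitrogen; without exception they start from a 3-(methylimino)prop-1-enyl carboxylate, carbonate, carbamate or thiocarbonate, a 3-(methylimino)prop-1-enyl acetate with a group at position 2, a 3-iminoprop-1-enyl acetate with a carbon group other than methyl on nitrogen, or a 3-(methylimino)prop-1-enyl carboxylate with methyl at position 1 (the carbon that bears oxygen) and a carbon group at position 3 (the imine carbon). Energies are electronic energies at ωB97M-V/def2-TZVP//B3LYP-D3(BJ)/def2-SVP in the gas phase; a barrier counts from the minimum at the reactant end of the path. The card's barriers: median 10.2 kcal/mol; eight in ten from 7.3 kcal/mol to 15.5 kcal/mol. As an estimate for a member left out, the median of the others has a mean absolute error of 2.1 kcal/mol; for 58% of the members it lies within two kcal/mol. Without this reaction in the count the card's median, its estimate, is 10.3 kcal/mol. For this reaction the calculation gives a barrier of 9.5 kcal/mol. This reaction's barrier falls inside the span of eight of ten of the card's barriers. The estimate is 0.8 kcal/mol too high; this miss is smaller than the card's mean error, 2.1 kcal/mol. At the saddle point, N7-C3: between 1.83 Å and 1.88 Å in eight of ten of the card's reactions, 1.84 Å by the card's estimate, 1.83 Å in the calculation; O8-C3: between 1.50 Å and 1.60 Å in eight of ten of the card's reactions, 1.55 Å by the card's estimate, 1.54 Å in the calculation.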